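Read this reaction from left to right and look at the groups on the atoms that react: `c1ccc([C:4]#[N+:6][S-:8])cc1.CO[CH:1]=[CH2:7]>>CO[C@@H:1]1[S:8][N:6]=[C:4](c2ccccc2)[CH2:7]1`. As drawn, from left to right, this step is a 1,3-dipolar cycloaddition of a nitrile sulfide to an alkene. What do you see on the nitrile sulfide? A phenyl ring sits on C4, and C4 is joined by a triple bond to N6, which carries a formal positive charge. N6 holds S8, which carries a formal negative charge. You can read C4, N6 and S8 as a chain of three atoms, with the phenyl ring on its carbon end and a sulfur with no further substituent at the other end. And the alkene? C1 and C7 share the double bond. C1 bears a methoxy group and one hydrogen, while C7 is a methylene end with two hydrogens. Which bonds change? Follow the labels across the arrow. Two bonds form: C4-C7 joins the carbon end of the chain to the methylene end, and S8-C1 joins the sulfur to the carbon that bears the methoxy group. C7-C1 drops to a single bond. C4-N6 is drawn as a triple bond on the left and as a double bond on the right. The nitrogen-sulfur bond stands on both sides of the arrow, no hydrogen moves, and both formal charges are gone on the right. What is new in the product? A five-membered ring with sulfur and nitrogen as neighbours, in which C1 bears sulfur beside its methoxy group and hydrogen, and C4 bears C7 beside its phenyl ring. Barriers from the separated molecules, in electronic energy, in the gas phase, on geometries optimised at B3LYP-D3(BJ)/def2-SVP. This step's barrier is 10.7 kcal/mol at M06-2X/def2-TZVP and 9.4 kcal/mol at ωB97M-V/def2-TZVP: it moves by -1.3 kcal/mol. For that change the class's median is -1.4 kcal/mol over 462 steps computed alike; eight of ten lie between -2.1 kcal/mol and -0.9 kcal/mol; this step lies inside that span. The barrier at M06-2X/def2-TZVP with the class's median added came within 0.7 kcal/mol of the barrier at ωB97M-V/def2-TZVP in eight of ten or more of these steps: allow for as much on a next step of the class. On this step itself 10.7 kcal/mol with the median added gives 9.3 kcal/mol, 0.1 kcal/mol from the 9.4 kcal/mol at ωB97M-V/def2-TZVP: within that allowance; taken as it is, the barrier at M06-2X/def2-TZVP misses that at ωB97M-V/def2-TZVP by 1.3 kcal/mol; this step is one of the 462 steps counted.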